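How far along its path does the saddle point of this step lie, and where does that place the step among the others of its class? In `CC[C:1]#[N+:9][CH2-:2].C[C:3]#[C:4]Br>>CC[C:1]1=[N:9][CH2:2][C:4](Br)=[C:3]1C` an ethyl group sits on C1, at one end of the three-atom chain C1, N9, C2, and C2 at the other end is a methylene carbon bearing two hydrogens and nothing else. A methyl group sits on C3 and a bromine atom on C4, the two carbons of the alkyne. The step drawn here, read from left to right, is a 1,3-dipolar cycloaddition of a nitrile ylide to an alkyne. Next to C1 stands the methylene carbon of the ethyl group, and next to C3 stands the methyl carbon, whereas C4 carries the halogen directly. The ylide `[CH2-:2][N+:9]#[C:1]CC` is drawn with a formal positive charge on N9 and a formal negative charge on C2, and N9 bears no group beyond its two chain neighbours. The alkyne `C[C:3]#[C:4]Br` is neutral, its carbons C3 and C4 are joined by a triple bond, and neither of them bears a hydrogen. Two bonds form in this step, each between an end of the ylide and a carbon of the alkyne. C1-C3 is a new bond, joining the ethyl-bearing carbon to the methyl-bearing carbon. C2-C4 is a new bond as well, joining the methylene carbon to the bromine-bearing carbon. No bond breaks outright. C3-C4 drops from a triple to a double bond, and so does C1-N9. The product `CC[C:1]1=[N:9][CH2:2][C:4](Br)=[C:3]1C` is a neutral molecule with a five-membered ring, made up of C1, N9, C2, C4 and C3 in that order. The ethyl group stays on C1, the methyl group on C3 and the bromine on C4, so the methyl-bearing and bromine-bearing carbons stand side by side in the ring, joined by its carbon-carbon double bond. N9 stays in the ring between C1 and C2, and C2 is now a ring methylene between N9 and C4. Energies are electronic, at B3LYP-D3(BJ)/def2-SVP in the gas phase, counted from the complex of the two partners; how far a bond has come means the share made of its change in Wiberg bond order between the path's two ends. 12.3 kcal/mol up to the saddle point, -93.0 kcal/mol from end to end of the path. The saddle point has C1-C3 at 2.55 Å (bond order 0.17) and C2-C4 at 2.50 Å (bond order 0.18). On the mean the two forming bonds have come 17% of their way at the saddle point; the 46 steps of its class computed alike show a median of 16%, eight of ten between 14% and 20%: this step lies inside that span. These steps split at their median reaction energy, -91.5 kcal/mol: the more downhill half has its saddle points at a median of 16%, the other half at 17%: within a point of each other: in this class the two halves do not part; this step is of the more downhill half. Three classes, computed alike and ordered by their median reaction energies, each with that median and, behind it, the median of how far the bonds have come at its saddle points: this step's class, 46 steps: -91.5 kcal/mol, 16%; a transfer of two hydrogens from formic acid to an imine, drawn as one step, 37 steps: -17.3 kcal/mol, 50%; a loss of dihydrogen from a five-membered ring (a 1,4-elimination across the ring), 128 steps: +10.1 kcal/mol, 47%. Within 4 points of the median of this step's class: there lie eight of ten or more of its steps, and so much a next step of the class has to allow for.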